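`COC/[CH:1]=[CH:2]/[CH:7]=[CH2:8].CCOC(=O)[C:4]#[CH:9]`

Start with the ring in which the bonds change: at the saddle point the reacting atoms form a ring of six atoms, C1, C2, C7, C8, C9 and C4. Here is the step as drawn, and you can read everything else from it: `COC/[CH:1]=[CH:2]/[CH:7]=[CH2:8].CCOC(=O)[C:4]#[CH:9]>>CCOC(=O)[C:4]1=[CH:9][CH2:8][CH:7]=[CH:2][C@H:1]1COC`.

What do you see on the left? The diene `[CH2:8]=[CH:7]/[CH:2]=[CH:1]/COC` runs from C1, which carries the methoxymethyl group, through C2 and C7 to the methylene end C8. The alkyne `[CH:9]#[C:4]C(=O)OCC` has the ester group on C4 and a hydrogen on C9. And on the right? Two bonds form, C8-C9 and C1-C4, closing the six-membered ring of `CCOC(=O)[C:4]1=[CH:9][CH2:8][CH:7]=[CH:2][C@H:1]1COC`. C7-C2 rises to a double bond, while C8-C7 and C2-C1 each drop to a single bond. The triple bond C9-C4 becomes a double bond in the product.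

As drawn, from left to right, this step is a Diels-Alder reaction with an alkyne as the dienophile. Turning an acyl group about its bond to the alkyne carbon can give more than one saddle point, and only one of them is given here, so its barrier is not shown to be the lowest; in a check of twelve reactions of ester and ketone alkynes (b3lyp-d3bj with def2-svp, three starts each, one group turned) two or three were found, the next about as high as the lowest on ten.

Where does the geometry come from? The saddle point and the minima on both sides were optimised at B3LYP-D3(BJ)/def2-SVP, and every other level is a single point on those geometries. Now you have three questions. How high is the barrier at the geometry's own level? What does each other level give for this saddle point? How far does each stand from the geometry's own number?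

From here on, energies are given in electronic energy at B3LYP-D3(BJ)/def2-SVP in the gas phase and a barrier is counted from the separated molecules, unless something else is named. The step has a barrier of 9.5 kcal/mol at B3LYP-D3(BJ)/def2-SVP in the gas phase, in electronic energy, above the separated molecules. What happens with the dispersion term left out? You then read a barrier of 19.7 kcal/mol at B3LYP/def2-SVP//B3LYP-D3(BJ)/def2-SVP in the gas phase, in electronic energy, above the separated molecules. Now put the dispersion term back and change the basis set: the step carries a barrier of 8.3 kcal/mol at B3LYP-D3(BJ)/6-31G(d)//B3LYP-D3(BJ)/def2-SVP in the gas phase, in electronic energy, above the separated molecules. Three levels remain. The next one yields a barrier of 18.0 kcal/mol at M06-2X/def2-TZVP//B3LYP-D3(BJ)/def2-SVP in the gas phase, in electronic energy, above the separated molecules. Then comes a barrier of 11.5 kcal/mol at PBE0-D3(BJ)/def2-TZVP//B3LYP-D3(BJ)/def2-SVP in the gas phase, in electronic energy, above the separated molecules. The remaining level gives a barrier of 18.1 kcal/mol at ωB97M-V/def2-TZVP//B3LYP-D3(BJ)/def2-SVP in the gas phase, in electronic energy, above the separated molecules.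

Now the reaction energies, in the same order of levels. You begin with a -72.8 kcal/mol reaction energy at B3LYP-D3(BJ)/def2-SVP in the gas phase, in electronic energy, between the separate, relaxed molecules of the two sides. Next stands a -62.4 kcal/mol reaction energy at B3LYP/def2-SVP//B3LYP-D3(BJ)/def2-SVP in the gas phase, in electronic energy, between the separate, relaxed molecules of the two sides. The changed basis set gives a -73.0 kcal/mol reaction energy at B3LYP-D3(BJ)/6-31G(d)//B3LYP-D3(BJ)/def2-SVP in the gas phase, in electronic energy, between the separate, relaxed molecules of the two sides. After it you have a -67.4 kcal/mol reaction energy at M06-2X/def2-TZVP//B3LYP-D3(BJ)/def2-SVP in the gas phase, in electronic energy, between the separate, relaxed molecules of the two sides. Then comes a -74.3 kcal/mol reaction energy at PBE0-D3(BJ)/def2-TZVP//B3LYP-D3(BJ)/def2-SVP in the gas phase, in electronic energy, between the separate, relaxed molecules of the two sides. The list closes with a -69.9 kcal/mol reaction energy at ωB97M-V/def2-TZVP//B3LYP-D3(BJ)/def2-SVP in the gas phase, in electronic energy, between the separate, relaxed molecules of the two sides.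

Back to the barrier: how far does each level stand from the geometry's own? Take the dispersion term alone: at B3LYP-D3(BJ)/def2-SVP, in electronic energy, the D3(BJ) dispersion term lowers the barrier, counted from the separated molecules, by 10.2 kcal/mol. Now the basis set: in electronic energy in the gas phase, the change from B3LYP-D3(BJ)/def2-SVP to B3LYP-D3(BJ)/6-31G(d)//B3LYP-D3(BJ)/def2-SVP lowers the barrier, counted from the separated molecules, by 1.2 kcal/mol. On to the next level: in electronic energy in the gas phase, the change from B3LYP-D3(BJ)/def2-SVP to M06-2X/def2-TZVP//B3LYP-D3(BJ)/def2-SVP raises the barrier, counted from the separated molecules, by 8.5 kcal/mol. The one after it is this: in electronic energy in the gas phase, the change from B3LYP-D3(BJ)/def2-SVP to PBE0-D3(BJ)/def2-TZVP//B3LYP-D3(BJ)/def2-SVP raises the barrier, counted from the separated molecules, by 2.0 kcal/mol. And for the remaining level, in electronic energy in the gas phase, the change from B3LYP-D3(BJ)/def2-SVP to ωB97M-V/def2-TZVP//B3LYP-D3(BJ)/def2-SVP raises the barrier, counted from the separated molecules, by 8.6 kcal/mol.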